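`COC[C@@]1(C)C[C@:2]2(C)[N:5]=[CH:8][C@H:4]1[N:1]=[N:7]2`

A methyl group on C2 and a single hydrogen on C4 mark the reacting atoms of `COC[C@@]1(C)C[C@:2]2(C)[N:5]=[CH:8][C@H:4]1[N:1]=[N:7]2>>COC[C@@]1(C)C[C:2](C)=[N:5][CH:8]=[CH:4]1.[N:1]#[N:7]`. C4 is bonded to a carbon that bears a methyl and a methoxymethyl group, and C2 to a methylene group attached to that same carbon. The step drawn here, read from left to right, is a retro-Diels-Alder loss of dinitrogen from the bicyclic adduct of an azine and an alkene.

What is the molecule on the left? It is a bicyclic molecule with C2 and C4 as its bridgeheads. Three bridges of two atoms each join them: N7 and N1, double-bonded to each other; N5 and C8, also double-bonded; and the methylene group with its substituted neighbour. N7 and N5 sit on C2, while N1 and C8 sit on C4.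

What stands on the right? There are two molecules. One is dinitrogen, made of N1 and N7. The other is a six-membered ring with one nitrogen atom, and it carries a methyl and a methoxymethyl group on one carbon and a methyl group on another.

Which bonds are gone? Two bonds break: C2-N7 and N1-C4. No pair of atoms unbonded on the left is bonded on the right.

Which bonds change their order? N7-N1 rises to a triple bond. C2-N5 rises to a double bond. C4-C8 rises to a double bond. C8-N5 drops to a single bond.

And the stereocentres? C2 and C4 are stereocentres in the reactant; in the ring product each is a doubly bonded carbon with no stereo mark.

Each reaction energy is taken between the separate, relaxed molecules of the two sides; electronic energies in the gas phase are used throughout; the geometries come from B3LYP-D3(BJ)/def2-SVP and stay the same at both levels. From B3LYP-D3(BJ)/def2-SVP to ωB97M-V/def2-TZVP this step's reaction energy goes from -32.2 kcal/mol to -35.3 kcal/mol; that is a shift of -3.1 kcal/mol. Over 538 counted steps of this class, the shift has a median of -3.1 kcal/mol, eight of ten from -3.6 kcal/mol to -2.4 kcal/mol; among those counted, this step lies inside that span. Given a further step of the class, the reaction energy at ωB97M-V/def2-TZVP is estimated as the one at B3LYP-D3(BJ)/def2-SVP less 3.1 kcal/mol; the margin is 0.7 kcal/mol (how far the span above reaches from its median); such a margin covers the move from one level to the other and says nothing of the error left at the second. Worked on this step, -32.2 kcal/mol less 3.1 kcal/mol makes -35.3 kcal/mol: the value at ωB97M-V/def2-TZVP, to the tenth.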